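A: No bond forms or breaks in this step, and start and end are drawn alike: `C(C)[C@H](C1CC1)n1c2[c:6]([c:5]([cH:7]cn2)-[c:3]2[c:10](cc(c(F)[cH:9]2)N(C)C)[Cl:8])[n:1]c(C)c1=O`.

B: The moving part is C5-C3, which joins the pyridine ring of the fused pair to the benzene ring carrying fluorine, a dimethylamino group and Cl8.

A: The step is the passage of two joined aromatic rings through a common plane.

B: Next to the axis, C7 bears a hydrogen, C6 belongs to a fused ring, C9 bears a hydrogen and C10 bears a chlorine.

A: The source of the energies and geometries is OrbMol v2 (a neural network potential).

B: A blind forecast came first, from the drawing and the motion alone.

The forecaster saw N1 as a small neighbour on C6, carrying no hydrogen and only an in-plane lone pair. The forecaster judged this passage the favourable pairing: chlorine met only H7, and H9 pointed at the N1 lone pair, where the nearby fluorine made H9 slightly more positive and the contact mildly attractive. The opposite passage, with chlorine against that lone pair, seemed much worse to the forecaster. The main cost, in this thinking, was chlorine pressing on H7, which forced in-plane bending and wider angles at C3 and C5, with a little help from regained conjugation between the amino ring and the electron-poor pyridine ring. The forecaster placed the barrier somewhat above that of a simple ortho-chloro biaryl, on account of the extra contact at C6. For the start, the forecaster took chlorine to push the rings well out of plane, with its repulsion from the N1 lone pair holding the twist substantial.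

A: At the transition state C6 faces C9 and C7 faces C10.

B: The twist about C5-C3 passes from about 60° in the form it leaves to 0° in the transition structure and to about 60° in the form it reaches. At the saddle point the dihedral angle C6-C5-C3-C10 comes to 180°.

A: C5-C3 passes from 1.48 Å in the form it leaves to 1.51 Å at the saddle point and to 1.48 Å in the form it reaches. The angle C7-C5-C3 stays at 121° throughout.

B: Where C6 passes C9, the nearest approach is N1···H9 at 1.97 Å. On the edge where C7 faces C10, the closest contact at the transition state is H7···Cl8 at 2.21 Å.

A: Barriers start from the starting form, in gas-phase electronic energy, except where stated.

B: The calculation gives a 12.2 kcal/mol barrier in electronic energy and 13.1 kcal/mol as the free energy of activation at 298 K (Grimme's treatment of low modes).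

A: The path began from one starting conformer.

B: End minus start comes to 0.0 kcal/mol in electronic energy, and the two count as level. In free energy at 298 K, end minus start is 0.0 kcal/mol.

A: The potential was built to copy ωB97M-V with def2-TZVPD.

B: The forecast of 8.0 kcal/mol for the barrier in electronic energy proved 4.2 kcal/mol too low.

A: For the twist at the start the forecast was 62°, about 2° too wide.

B: The passage with C6 facing C10 was not computed.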